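The chloro member: `O=[c:8]1[o:9][n:2][c:7](-[c:4]2ccc(Cl)o2)[o:6]1>>O=[C:8]=[O:9].Clc1cc[c:4]([N:2]=[C:7]=[O:6])o1`. The trifluoromethyl member: `O=[c:8]1[o:9][n:2][c:7](-[c:4]2ccc(C(F)(F)F)o2)[o:6]1>>O=[C:8]=[O:9].FC(F)(F)c1cc[c:4]([N:2]=[C:7]=[O:6])o1`. The pair shown is made of two reactions of a single class: from left to right as drawn, a loss of carbon dioxide from a dioxazolone to an isocyanate (the Lossen type) each time.

Both reactions start from the same five-membered ring, and both use it up in the same way. Going round that ring on the left-hand side, C8 is bonded to O9, O9 to N2, N2 to C7, C7 to O6, and O6 back to C8. C8 also carries a carbonyl oxygen outside the ring, and C7 carries a furan ring through its C4. The right-hand side has two molecules in place of one. Carbon dioxide holds C8, O9 and the carbonyl oxygen. The isocyanate holds the furan ring, with the chain N2, C7, O6 hanging from C4.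

One bond is new on the right: C4-N2. Three bonds of the left-hand side are gone: C4-C7, N2-O9 and C8-O6. C7-O6 rises to a double bond, and O9-C8 rises to a double bond.

The one group that is changed stands on the furan ring: a chlorine atom in the chloro member, a trifluoromethyl group in the trifluoromethyl member. On each side of the arrow it sits on the ring carbon across the ring oxygen from C4. That carbon is neither an atom whose bonds change nor a neighbour of one; the group is further off, three bonds from C4.

Structures are not part of the comparison: reactants and products are the gas-phase ones in both media; what is compared throughout is the electronic reaction energy at B3LYP-D3(BJ)/def2-SVP; two reaction energies within 1.0 kcal/mol of each other are too close to call; otherwise the more negative one is named as the lower; right-hand side less left-hand side, taken between the separate, relaxed molecules of the two sides: that is either member's reaction energy. The chloro member's reaction energy in the gas phase amounts to -43.2 kcal/mol, the trifluoromethyl member's to -45.2 kcal/mol: a difference of 2.0 kcal/mol, and the trifluoromethyl member lies lower. For the reaction energy in a conductor-like polarizable continuum model of toluene the calculation returns -42.1 kcal/mol for the chloro member and -44.2 kcal/mol for the trifluoromethyl member; the trifluoromethyl member's reaction energy is the lower of the two, by 2.1 kcal/mol. On paper, the trifluoromethyl member's reaction forwards and the chloro member's backwards add up to an exchange, whose energy is the trifluoromethyl member's reaction energy less the chloro member's. On going from the gas phase to the conductor-like model of toluene the reaction energy of the chloro member shifts by +1.1 kcal/mol, the one of the trifluoromethyl member by +1.0 kcal/mol; the difference was -2.0 kcal/mol and becomes -2.1 kcal/mol: a change of 0.1 kcal/mol. For 269 pairs from 190 reactions of the class, the median shift of a reaction energy is 0.6 kcal/mol in size, the median change of a difference 0.1 kcal/mol; eight in ten differences change by 0.3 kcal/mol or less; 104 pairs can be ranked in the gas phase, and in the conductor-like model of toluene the ranking is unchanged in 100, reversed in none and lost, as too close, in 4; that count includes this pair. Given a further pair from this class, take the difference in the conductor-like model of toluene to be its value in the gas phase: within 0.3 kcal/mol of that value eight times out of ten; in 100 of the 104 ranked pairs the lower member stays the same; single reaction energies are shifted at least twice as much, 0.6 kcal/mol against 0.1 kcal/mol in the median; what is measured is the change of medium, not the error of the continuum model. Carried over unchanged, this pair's difference would be off by 0.1 kcal/mol, within the 0.3 kcal/mol allowed; the trifluoromethyl member stays the lower member, in the gas phase and in the conductor-like model of toluene.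

How often such an estimate holds was counted on some computed cases of the class; for further cases it may hold less often.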